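`CC(=O)O[C:7]1=[CH:4][CH:1]=[CH:6][C:5](C)(C)[S:2]1`

Two methyl groups sit on C5 and an acetoxy group sits on C7, the two ring carbons bonded to S2, in the reaction as drawn: `CC(=O)O[C:7]1=[CH:4][CH:1]=[CH:6][C:5](C)(C)[S:2]1>>CC(=O)O[C:7](/[CH:4]=[CH:1]\[CH:6]=[C:5](C)C)=[S:2]`. As drawn, from left to right, this step is a six-electron ring opening of a 2H-thiopyran, in which the bond from sulfur to the saturated ring carbon breaks, to an open-chain thiocarbonyl compound with a cis middle double bond. The reactant is a six-membered ring of the sulfur atom S2 and five carbons, C7, C4, C1, C6 and C5. Its two double bonds are C4-C7 and C6-C1, joined through the single bond C1-C4. C4, C1 and C6 each bear one hydrogen. C5 bears no hydrogen and is bonded to S2, C6 and the two methyl groups. S2 has two single bonds, to C5 and C7, and no substituent. The S2-C5 bond breaks. S2-C7 rises to a double bond, C5-C6 rises to a double bond and C1-C4 rises to a double bond, while C6-C1 drops to a single bond and C4-C7 drops to a single bond. In the open chain, S2 is a terminal atom on C7, and C5 is an alkene carbon with sulfur gone from it. The two barriers told here count from the reactant at its lowest located minimum; in this class one molecule passes through the saddle point; all at B3LYP-D3(BJ)/def2-SVP in the gas phase, the geometries and harmonic frequencies too. The energy that vibrations keep at absolute zero, the zero-point energy, differs between starting point and saddle point: that difference is added to the electronic barrier. -1.5 kcal/mol: that is the correction of this step, whose barrier is 22.2 kcal/mol in electronic energy and 20.7 kcal/mol with zero-point energy. 53 of this class's steps give a median correction of -1.4 kcal/mol; their middle four fifths span -1.5 kcal/mol to -1.2 kcal/mol; the step told here lies at the lower end of that range. To estimate a further step of this class, take 1.4 kcal/mol off its electronic barrier and expect to be within 0.2 kcal/mol, as for at least four in five counted steps. Tried on this step: 22.2 kcal/mol with 1.4 kcal/mol taken off comes to 20.8 kcal/mol; the calculation gives 20.7 kcal/mol: 0.1 kcal/mol off, inside the margin. With the geometries unchanged, a better level, ωB97M-V/def2-TZVP, gives this step an electronic barrier of 30.2 kcal/mol.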